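`COc1ccccc1[C-:6]([CH:1]=[CH2:3])[N+:2]#[C:4]C`

We change one group and nothing else, the group on C6: a 2-methoxyphenyl group in one reaction, a methoxy group in the other. Let us draw the 2-methoxyphenyl member as `COc1ccccc1[C-:6]([CH:1]=[CH2:3])[N+:2]#[C:4]C>>COc1ccccc1[C:6]1=[CH:1][CH2:3][C:4](C)=[N:2]1` and put the methoxy member beside it as `CO[C-:6]([CH:1]=[CH2:3])[N+:2]#[C:4]C>>CO[C:6]1=[CH:1][CH2:3][C:4](C)=[N:2]1`. In the methoxy member an oxygen is bonded directly to C6, and in the other member a ring carbon is. Everything else on the board is the same in the two drawings.

Now we walk along the chain. C6 is joined to C1 and to N2, and the two far ends of that chain are C3 and C4. C4-C3 forms, C6-C1 rises to a double bond, C1-C3 drops to a single bond, and N2-C4 drops from a triple to a double bond. Each product holds a ring of five atoms. The varied group therefore stands on an atom that gains bond order, and that atom sits next to C1, one atom away from the new bond.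

Three questions go on the board. What does this swap do to the barrier? How far has C4-C3 come at each transition state? Where does each step end?

We start with the energy scale: barriers are counted from the reactant at its lowest located minimum; unless something else is named they are given in electronic energy, in the gas phase, at ωB97M-V/def2-TZVP//B3LYP-D3(BJ)/def2-SVP. For the swap itself, going from the methoxy member to the 2-methoxyphenyl member raises the barrier in electronic energy above the reactant at its lowest located minimum at ωB97M-V/def2-TZVP//B3LYP-D3(BJ)/def2-SVP in the gas phase by 1.2 kcal/mol, from 7.8 kcal/mol to 9.0 kcal/mol.

Next we look at the two transition states, and we need a measure for the bonds: the bond orders are of Wiberg's kind, in the IAO basis, at B3LYP-D3(BJ)/def2-SVP. The new bond is the one to ask about, so how far has C4-C3 come in each member? The share of its change in bond order that C4-C3 has made at the transition state of the methoxy member, 24%, and that at the transition state of the 2-methoxyphenyl member, 23%, are about the same. And where do the two saddle points sit along the path? The transition state is early in both members.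

Then we go to the far end of the step, the two products. The reaction energy in electronic energy between the separate, relaxed molecules of the two sides at ωB97M-V/def2-TZVP//B3LYP-D3(BJ)/def2-SVP in the gas phase for the methoxy member, -54.4 kcal/mol, is lower than that for the 2-methoxyphenyl member, -53.3 kcal/mol.

One more look at the barriers, member by member. The methoxy member has a 10.1 kcal/mol barrier in electronic energy above the reactant at its lowest located minimum at B3LYP-D3(BJ)/def2-SVP in the gas phase for the methoxy member. The 2-methoxyphenyl member has an 11.1 kcal/mol barrier in electronic energy above the reactant at its lowest located minimum at B3LYP-D3(BJ)/def2-SVP in the gas phase for the 2-methoxyphenyl member.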